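Which groups sit on the reacting atoms of this step, `C[C@@H:7]([C:4](c1ncco1)=[O:3])[Si:6](C)(C)C>>C/[CH:7]=[C:4](/c1ncco1)[O:3][Si:6](C)(C)C`?

The step drawn here, read from left to right, is a 1,3-shift of a silyl group from carbon to oxygen.

What does C7 carry in the reactant? It is a saturated carbon with four different neighbours: a hydrogen, a methyl group, the silicon Si6 and the carbonyl carbon C4. The reactant is drawn with a defined configuration at this centre. Si6 bears three methyl groups, and its fourth bond runs to C7, so the silyl group here is a trimethylsilyl group.

What stands at the other end of the reacting chain? C4 is the carbon of a ketone. It holds O3 by a double bond, and its two further neighbours are C7 and an oxazole ring. The attachment is through the ring carbon that lies between the ring nitrogen and the ring oxygen. That oxazole is a five-membered ring of three carbons, one nitrogen and one oxygen.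

How are the reacting atoms linked? They form the open chain Si6, C7, C4, O3, with silicon at one end and oxygen at the other.

Which bonds change? Si6-C7 breaks. Si6-O3 forms. C4-O3 drops to a single bond. C7-C4 rises to a double bond.

What is new in the product, `C/[CH:7]=[C:4](\[O:3][Si:6](C)(C)C)c1ncco1`? O3 now bridges C4 and the trimethylsilyl group. C7 now bears its methyl group, its hydrogen and the double bond to C4, and C4 bears the oxazole ring beside O3. Every bond of the oxazole ring stays as drawn in the reactant.

Counted from the reactant at its lowest located minimum; in this class one molecule passes through the saddle point; all at B3LYP-D3(BJ)/def2-SVP in the gas phase, the geometries and harmonic frequencies too. Vibrations keep half a quantum each even at absolute zero: the zero-point energy; its change on the way to the saddle point goes into the barrier. 39.0 kcal/mol in electronic energy, 37.9 kcal/mol with zero-point energy: a correction of -1.1 kcal/mol. 135 reactions of the class are counted: their median correction is -1.0 kcal/mol, and four of five run from -1.2 kcal/mol to -0.8 kcal/mol. Among these reactions a correction of -1.0 kcal/mol brought the electronic barrier to the one with zero-point energy, within a margin of 0.2 kcal/mol, in at least four cases in five. For this reaction the median correction gives 38.0 kcal/mol, the computed barrier 37.9 kcal/mol: a gap of 0.1 kcal/mol, inside the margin.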